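The bonds to be made and broken can be read from the drawn step `CO[C:2]([O:6][C@H:7](c1ccccc1Cl)[CH:9]=[CH2:4])=[CH2:1]>>CO[C:2](=[O:6])[CH2:1][CH2:4]/[CH:9]=[CH:7]/c1ccccc1Cl`: C1-C4 forms and O6-C7 breaks. As drawn, from left to right, this step is a Claisen-type [3,3]-sigmatropic rearrangement of an allyl vinyl or allyl aryl ether, sulfide or amine.

On the left, C2 carries a methoxy group, the methylene end C1 and O6. O6 leads on to C7, which bears the ortho-chlorophenyl ring and C9, and C9 is doubly bonded to the methylene end C4. On the right, C2-O6 rises to a double bond and C1-C2 drops to a single bond, which leaves C2 as the carbonyl carbon of an ester group. At the other end of the chain, C7-C9 rises to a double bond and C9-C4 drops to a single bond, which places the new alkene next to the aromatic ring. In the calculation, the reacting atoms C1, C2, O6, C7, C9 and C4 form a ring of six atoms at the saddle point, in the boat form.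

This case raises a plain question about one saddle point: how high is it, and what number does "the barrier" stand for? How far does the figure move when the geometries stay as they are and only the level of the energy changes? And how far does it move when the medium changes?

A reference has to be named before any figure can be quoted: barriers are counted from the reactant at its lowest located minimum; unless something else is named they are given in electronic energy, in the gas phase, at ωB97M-V/def2-TZVP//B3LYP-D3(BJ)/def2-SVP. On that footing, the calculation places the saddle point at a barrier of 25.9 kcal/mol in electronic energy above the reactant at its lowest located minimum at ωB97M-V/def2-TZVP//B3LYP-D3(BJ)/def2-SVP in the gas phase.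

Now the level of theory, with the structures held fixed. On the geometries optimised at B3LYP-D3(BJ)/def2-SVP, the saddle point's and those of the minima on both sides, the barrier in electronic energy above the reactant at its lowest located minimum in the gas phase comes to 19.9 kcal/mol at B3LYP-D3(BJ)/def2-SVP, 26.6 kcal/mol at M06-2X/6-311+G(d,p), 27.1 kcal/mol at M06-2X/6-31G(d), 23.5 kcal/mol at PBE0-D3(BJ)/def2-SVP and 25.9 kcal/mol at ωB97M-V/def2-TZVP. The geometries come from one of these levels, and the others can each be set against it. On those same structures, going from B3LYP-D3(BJ)/def2-SVP to PBE0-D3(BJ)/def2-SVP//B3LYP-D3(BJ)/def2-SVP, in electronic energy in the gas phase, raises the barrier, counted from the reactant at its lowest located minimum, by 3.6 kcal/mol. In the same comparison, going from B3LYP-D3(BJ)/def2-SVP to M06-2X/6-31G(d)//B3LYP-D3(BJ)/def2-SVP, in electronic energy in the gas phase, raises the barrier, counted from the reactant at its lowest located minimum, by 7.2 kcal/mol. The remaining comparison has a basis of its own, and going from B3LYP-D3(BJ)/def2-SVP to M06-2X/6-311+G(d,p)//B3LYP-D3(BJ)/def2-SVP, in electronic energy in the gas phase, raises the barrier, counted from the reactant at its lowest located minimum, by 6.7 kcal/mol.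

The medium is the last variation, and here the level stays that of the geometries. With one continuum model, going from the gas phase to a conductor-like polarizable continuum model of acetonitrile at B3LYP-D3(BJ)/def2-SVP, in electronic energy, lowers the barrier, counted from the reactant at its lowest located minimum, by 2.0 kcal/mol. With a second model of the same solvent, going from the gas phase to the SMD (solvation model based on density) continuum model of acetonitrile at B3LYP-D3(BJ)/def2-SVP, in electronic energy, lowers the barrier, counted from the reactant at its lowest located minimum, by 1.7 kcal/mol. In the third case the solvent itself is another one, and going from the gas phase to the SMD (solvation model based on density) continuum model of toluene at B3LYP-D3(BJ)/def2-SVP, in electronic energy, moves the barrier, counted from the reactant at its lowest located minimum, by 0.9 kcal/mol, which counts as about the same.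

Where, then, does the step lead? The ester product lies at a reaction energy of -44.4 kcal/mol in electronic energy between the minima at the two ends of the path at B3LYP-D3(BJ)/def2-SVP in the gas phase. The step also shows a reaction energy of -44.3 kcal/mol in electronic energy between the minima at the two ends of the path at ωB97M-V/def2-TZVP//B3LYP-D3(BJ)/def2-SVP in the gas phase.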